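In the reactant, `CCC[N:1]([CH:2]=[O:7])[Si:8](C)(C)C`, the nitrogen N1 carries three groups: a propyl chain, a formyl group made up of C2 and O7, and a trimethylsilyl group attached through Si8. The molecule is a formamide with a silyl group on its nitrogen. The product, `CCC/[N:1]=[CH:2]/[O:7][Si:8](C)(C)C`, is a silyl imidate, in which C2 links N1 to O7 and the trimethylsilyl group stands on O7. As drawn, from left to right, this step is a 1,3-shift of a silyl group from nitrogen to oxygen. On the product side the Si8-O7 bond is new, and the Si8-N1 bond is gone. Between the two ends of the shift lies C2, which bears one hydrogen atom and is bonded to silicon in neither structure. N1-C2 rises to a double bond. C2-O7 drops to a single bond. In the reactant, O7 has C2 as its sole neighbour; in the product it has two neighbours, C2 and Si8. N1 has three neighbours in the reactant; in the product it has two, C2 and the methylene end of the propyl chain. Si8 bears three methyl groups, and its fourth bond is the one to N1 on the left and to O7 on the right.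

All energies are electronic energies in the gas phase; a reaction energy is the difference between the reactant and the product, each at its lowest located minimum; both levels are run on one set of geometries, from B3LYP-D3(BJ)/def2-SVP. At B3LYP/def2-SVP this step's reaction energy is 0.8 kcal/mol; at B3LYP-D3(BJ)/def2-SVP it is 4.4 kcal/mol: the reaction energy shifts by +3.6 kcal/mol. Over 198 counted steps of this class, the shift has its median at +1.9 kcal/mol; +1.0 kcal/mol to +3.6 kcal/mol holds eight of ten; this step is among those counted and lies at the upper end of that span. As to a further step of the class, the reaction energy at B3LYP-D3(BJ)/def2-SVP is estimated as the one at B3LYP/def2-SVP plus 1.9 kcal/mol, usually to within 1.7 kcal/mol, that span's farthest reach from its median; the margin tells how well the one level can stand in for the other in this class, not how accurate either is. Worked on this step, 0.8 kcal/mol plus 1.9 kcal/mol makes 2.7 kcal/mol; at B3LYP-D3(BJ)/def2-SVP the calculation gives 4.4 kcal/mol; 1.7 kcal/mol apart, inside the margin.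

How often such an estimate holds was counted on some computed cases of the class; for further cases it may hold less often.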